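Which groups sit on or next to the reacting atoms in `CCO[C:6]1=[CH:9][CH:5]=[C:4](C)[CH2:1][CH2:7]1.[CH:12]#[CH:13]>>CCO[c:6]1[cH:9][cH:5][c:4](C)[cH:1][cH:7]1.[CH2:12]=[CH2:13]`?

The step drawn here, read from left to right, is a transfer of two hydrogens from a cyclohexadiene to an alkyne, drawn as one step.

The six-membered ring of `CCO[C:6]1=[CH:9][CH:5]=[C:4](C)[CH2:1][CH2:7]1` holds H1 on C1 and H7 on C7, two neighbouring methylene carbons. C7 is joined to C6, which carries the ethoxy group through its oxygen. C1 is joined to C4, which carries the methyl group. The double bonds of the ring lie between C6 and C9 and in C5-C4, and C9-C5 links them. In `[CH:12]#[CH:13]`, C12 and C13 share a triple bond and each bears one hydrogen.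

Which bonds change? Two bonds break, H1-C1 and C7-H7, and two form, H1-C12 and H7-C13.

What is new in the products? `CCO[c:6]1[cH:9][cH:5][c:4](C)[cH:1][cH:7]1` has a benzene ring in place of the diene ring, and C1 and C7 each bear one hydrogen. In `[CH2:12]=[CH2:13]`, C12-C13 is a double bond, and C12 and C13 each bear two hydrogens.

Counted from the separated molecules: electronic energies, gas phase, geometries from B3LYP-D3(BJ)/def2-SVP throughout.

At B3LYP-D3(BJ)/def2-SVP this step's barrier is 23.4 kcal/mol, at ωB97M-V/def2-TZVP 34.1 kcal/mol: a move by +10.7 kcal/mol.

The median move among 46 steps of its class computed alike is +11.0 kcal/mol; eight of ten moves range from +10.8 kcal/mol to +11.4 kcal/mol: this step lies under the lower end of that span.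

Take the barrier at B3LYP-D3(BJ)/def2-SVP of a next step computed alike and add the median of its class; the barrier at ωB97M-V/def2-TZVP should lie within 0.4 kcal/mol of that: eight of ten or more of the counted steps lay inside.

Left as they are, this step's two barriers are 10.7 kcal/mol apart; with the median added the sum reads 34.4 kcal/mol and misses by 0.3 kcal/mol: within the allowance; the allowance is the longer of the span's two sides from the median, so a step beyond the end nearer the median can still lie within the allowance.

This step belongs to the 46 steps counted.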